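`FC(F)(F)[C@@H:3]([F:8])[CH2:6][SiH3:9]`

C3 carries F8, one hydrogen and the trifluoromethyl group. Its neighbour C6 is a methylene carbon that carries the silyl group through Si9, so F8 and Si9 sit on adjacent carbons. The step as drawn is `FC(F)(F)[C@@H:3]([F:8])[CH2:6][SiH3:9]>>[F:8][SiH3:9].FC(F)(F)[CH:3]=[CH2:6]`. The step drawn here, read from left to right, is a four-centre beta-elimination of a 2-substituted ethylsilane.

Which bonds change? Si9-F8 forms, Si9-C6 breaks and C3-F8 breaks, while C6-C3 rises to a double bond.

What might the structures alone lead one to expect? The forecaster reasoned that positive character would build on C3 as F8 pulled away. It reasoned that the Si9-C6 bond would then donate into the emptying orbital. The forecaster expected C3-F8 to change before Si9-F8, since this loosening should be what triggers the silicon participation. The trifluoromethyl group on C3 was expected to make that positive character costly and to raise the barrier. The strong new silicon-fluorine bond should keep the barrier from being extreme. The forecaster expected a single smooth stage, since the trifluoromethyl group should suppress any discrete cation and the ring of C3, F8, Si9 and C6 should couple all the motions. One transition state should then stand roughly midway.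

Now to the calculation. The level is B3LYP-D3(BJ)/def2-SVP in the gas phase and the energies are given in electronic energy, unless something else is named; a barrier is counted from the minimum at the reactant end of the path. Charges are IAO charges and bond orders are Wiberg bond orders in the IAO basis.

Take the bonds at Si9 and C3: 50% into the stretch of the path in which the bonds change, the electronic energy at B3LYP-D3(BJ)/def2-SVP in the gas phase stands at 39.1 kcal/mol above the minimum at the reactant end of the path; Si9-F8 is 1.89 Å long (bond order 0.36), Si9-C6 is 2.16 Å long (0.51), C3-F8 is 1.81 Å long (0.38).

Where does the transition state lie? The transition state comes at 51% of the stretch of the path in which the bonds change. The blind forecast that the transition state would be central holds: judged by how far the bond changes have come at the transition state, 52% on average (under 40% early, over 60% late), the transition state is central; the per cent of the stretch says where it lies on the way, which is another measure.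

Do the bonds change together or one after the other? C3-F8 is half changed at 47% of the stretch of the path in which the bonds change, Si9-F8 is half changed at 50% of that stretch, and Si9-C6 is half changed at 53% of that stretch. The blind forecast that C3-F8 would change before Si9-F8 along the path stays open: the calculation does not settle it. As for the shape of the path, the forecast that the path would run in one stage holds: along the path the bonds change in one stage.

Look again at F8 and Si9: 75% into the stretch of the path in which the bonds change, the electronic energy at B3LYP-D3(BJ)/def2-SVP in the gas phase stands at 23.6 kcal/mol above the minimum at the reactant end of the path; Si9-F8 is 1.72 Å long (bond order 0.59), Si9-C6 is 2.40 Å long (0.18), C3-F8 is 2.10 Å long (0.08).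

The point at 75% of that stretch is not the path's end: its energy stands 34.4 kcal/mol above the minimum at the product end of the path. The step comes out with a reaction energy in electronic energy between the minima at the two ends of the path at B3LYP-D3(BJ)/def2-SVP in the gas phase that comes to -10.8 kcal/mol.

How high is the barrier? The calculation gives a barrier in electronic energy above the minimum at the reactant end of the path at ωB97M-V/def2-TZVP//B3LYP-D3(BJ)/def2-SVP in the gas phase that comes to 37.6 kcal/mol. Beside it stands a barrier in electronic energy above the minimum at the reactant end of the path at B3LYP-D3(BJ)/def2-SVP in the gas phase that comes to 39.1 kcal/mol. The blind forecast of 37.0 kcal/mol for the barrier in electronic energy above the minimum at the reactant end of the path at B3LYP-D3(BJ)/def2-SVP in the gas phase lies 2.1 kcal/mol under the calculated value.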